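`F[C:1]1=[CH:6][C@H:4]2O[C@@H:3]1[CH:5]=[CH:7]2`

Start with what stays the same in both reactions. You have a bicyclic skeleton in which an oxygen bridges C3 and C4. C3 is also bonded to C1, C4 is bonded to C6, and C1 and C6 are joined by a double bond. In both reactions C3-C1 and C4-C6 break. Furan leaves with C3, C4, C5 and C7 in its ring, and C1 and C6 go off as an alkyne. For the fluoro member the whole step is `F[C:1]1=[CH:6][C@H:4]2O[C@@H:3]1[CH:5]=[CH:7]2>>F[C:1]#[CH:6].o1[cH:4][cH:7][cH:5][cH:3]1`.

What is different? Just one thing: the group on C1, fluoro in `F[C:1]1=[CH:6][C@@H:4]2[CH:7]=[CH:5][C@H:3]1O2` and methoxymethyl in `COC[C:1]1=[CH:6][C@@H:4]2[CH:7]=[CH:5][C@H:3]1O2`. C1 loses a bond in this step. The group therefore sits directly on a reacting atom, and C6 beside it carries a hydrogen. Two questions are open. What does this swap do to the barrier, and what does it do to each of the two breaking bonds at the transition state?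

Take the barrier. Unless something else is named, an energy here is an electronic energy at ωB97M-V/def2-TZVP on geometries from B3LYP-D3(BJ)/def2-SVP in the gas phase, and a barrier is counted from the reactant at its lowest located minimum. In the calculation, going from the fluoro member to the methoxymethyl member lowers the barrier in electronic energy above the reactant at its lowest located minimum at ωB97M-V/def2-TZVP//B3LYP-D3(BJ)/def2-SVP in the gas phase by 8.6 kcal/mol, from 50.0 kcal/mol to 41.4 kcal/mol.

Now look at the two transition states. Bond orders are Wiberg bond orders in the IAO basis and charges are IAO charges, at B3LYP-D3(BJ)/def2-SVP. Which breaking bond do you ask about first? The group stands on C1. The next bond to ask about is C3-C1. How long is it in each member? C3-C1 at the transition state of the methoxymethyl member, 2.19 Å, is longer than that bond at the transition state of the fluoro member, 2.00 Å. And the other breaking bond, with the group on neither of its atoms? C4-C6 at the transition state of the fluoro member, 2.42 Å, is longer than that bond at the transition state of the methoxymethyl member, 2.10 Å.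

How do the two bonds compare inside each molecule? C3-C1 at the transition state of the fluoro member, 2.00 Å, is shorter than C4-C6, 2.42 Å, and at the transition state of the fluoro member, C4-C6 is further along than C3-C1. In the other member, C3-C1 at the transition state of the methoxymethyl member, 2.19 Å, is longer than C4-C6, 2.10 Å. Where does each transition state lie along the path? The transition state of the fluoro member is late, while the transition state of the methoxymethyl member is central.

Next, what charge sits on the two carbons of the departing alkyne? The charge on C1 at the transition state of the methoxymethyl member, -0.07 e, is more negative than that at the transition state of the fluoro member, 0.21 e, and the charge on C6 at the transition state of the methoxymethyl member, -0.24 e, is more positive than that at the transition state of the fluoro member, -0.33 e. On the furan side of the breaking bonds, the two members are about the same in the charge on C4 and the charge on C3, all at the transition state.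

Where does the step end, once the two molecules have separated? The reaction energy in electronic energy between the separate, relaxed molecules of the two sides at ωB97M-V/def2-TZVP//B3LYP-D3(BJ)/def2-SVP in the gas phase for the methoxymethyl member, 15.5 kcal/mol, is lower than that for the fluoro member, 26.9 kcal/mol.

Does the barrier go along with the C4-C6 distance at the transition state?

In this pair the lower barrier in electronic energy above the reactant at its lowest located minimum at ωB97M-V/def2-TZVP//B3LYP-D3(BJ)/def2-SVP in the gas phase goes with the shorter C4-C6 distance at the transition state.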